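Take nothing on trust; start from the drawing. At the reactant end of the path stands `COC(=O)C[C:3]#[N+:5][N-:9][CH:2]=[CH2:7]`, an open chain. C3 carries a methylene group, which leads on to the ester group, and C3 is triple-bonded to N5. N5 bears a formal positive charge. N9 bears a formal negative charge and is joined to N5 and to C2. C2 is double-bonded to the terminal carbon C7.

The whole step as drawn is `COC(=O)C[C:3]#[N+:5][N-:9][CH:2]=[CH2:7]>>COC(=O)C[C:3]1=[N:5][N:9]=[CH:2][CH2:7]1`. As drawn, from left to right, this step is a 1,5-electrocyclisation of an N-vinyl nitrile imine.

Check the right-hand side atom by atom. The product is drawn with a five-membered ring and with no formal charges. Its ring atoms are C3, N5, N9, C2 and C7. One bond is drawn as new: C3-C7 forms, joining C3 to the terminal carbon. N9-C2 rises to a double bond, and C2-C7 drops to a single bond. C3-N5 stands triple on the left of the arrow and double on the right. The methylene group and the ester group stay on C3, drawn alike on both sides of the arrow. The drawing settles the connections and nothing beyond them: the height of the barrier, the place of the transition state and the energy between the two ends of the path all stay open until the calculation speaks.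

What exactly is counted as an energy? Unless something else is named, an energy here is an electronic energy at B3LYP-D3(BJ)/def2-SVP in the gas phase, and a barrier is counted from the minimum at the reactant end of the path. And what is meant by a bond order? Bond orders are Wiberg bond orders in the IAO basis.

The bond to watch is C3-C7. How far apart are C3 and C7, and at what energy? 4% into the stretch of the path in which the bonds change, the electronic energy at B3LYP-D3(BJ)/def2-SVP in the gas phase stands at 13.0 kcal/mol above the minimum at the reactant end of the path; C3-C7 is 2.68 Å long (bond order 0.15).

Where does the transition state lie? The transition state comes at 29% of the stretch of the path in which the bonds change. How high is the barrier? The calculation finds a 16.8 kcal/mol barrier in electronic energy above the minimum at the reactant end of the path at B3LYP-D3(BJ)/def2-SVP in the gas phase. Beside it stands a 13.1 kcal/mol barrier in electronic energy above the minimum at the reactant end of the path at ωB97M-V/def2-TZVP//B3LYP-D3(BJ)/def2-SVP in the gas phase. Is that transition state early or late? Judged by how far the bond change has come at the transition state, 25% (under 40% early, over 60% late), the transition state is early; the per cent of the stretch says where it lies on the way, which is another measure. The path runs in one stage.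

Where along the stretch does C3-C7 reach the middle of its change? C3-C7 reaches half of its change at 49% of the stretch of the path in which the bonds change.

Look again at C3-C7: how long is it now, and at what energy? 95% into the stretch of the path in which the bonds change, the electronic energy at B3LYP-D3(BJ)/def2-SVP in the gas phase stands at 24.3 kcal/mol below the minimum at the reactant end of the path; C3-C7 is 1.69 Å long (bond order 0.95).

Still, the point at 95% of that stretch is not the path's end: its energy stands 15.8 kcal/mol above the minimum at the product end of the path. The calculation gives a reaction energy in electronic energy between the minima at the two ends of the path at B3LYP-D3(BJ)/def2-SVP in the gas phase that comes to -40.1 kcal/mol. On the same geometries the more reliable ωB97M-V/def2-TZVP gives this step a reaction energy of -52.4 kcal/mol.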